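`Cc1ccc(Nc2n[n:4][c:1](-[c:5]3[c:6]([O:8]C)ccc[cH:7]3)[c:3]3[cH:2]cccc23)cc1`

Flanking the bond C5-C1 in `Cc1ccc(Nc2n[n:4][c:1](-[c:5]3[c:6]([O:8]C)ccc[cH:7]3)[c:3]3[cH:2]cccc23)cc1` stand an aryl ring on the C5 side and a fused ring system on the C1 side, and the aryl ring is the moving part. Next to the axis, C3 belongs to a fused ring, N4 is bare, C6 bears a methoxy group and C7 bears a hydrogen. The fused system joins a benzene ring to a ring holding two adjacent nitrogens, and the far end of that ring carries an amino nitrogen bearing a tolyl group, away from the turning bond. The step is a turn about the bond between two aromatic rings, through the flat form. Going through the plane brings C6 past N4 and C7 past C3. Both geometries and energies are those of the neural network potential OrbMol v2.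

The forecast began from the contrast at C1: N4 carried only a lone pair and was sterically small, whereas the peri hydrogen H2 pointed straight at the aryl ring and formed the main obstacle. For the start, the forecaster pictured the rings well twisted, as in an aryl naphthalene, with the peri hydrogen setting the angle, the open nitrogen side and conjugation pulling slightly toward flatness, and the ortho methoxy adding a little bulk. The specified passage was judged the gentler of the two planar routes, as H7 met H2 while O8 passed N4, and oxygen never had to pass H2. It was still not judged free, for the lone pairs on O8 and N4 repelled at short range, and the contact between H7 and H2 forced in-plane splaying of the bond and some ring buckling. Regained conjugation was thought to offset only a small part of this. The cost was therefore built from a plain phenyl analogue, with the repulsion between oxygen and nitrogen added on top.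

The potential stands in for ωB97M-V with def2-TZVPD. In the starting form the angle between the two ring planes is about 60°, at the top of the barrier 13°, in the final form about 60°. The dihedral angle C6-C5-C1-C3 is 165° at the top of the barrier. At the top of the barrier, where C6 meets N4, O8···N4 is down to 2.51 Å. Where C7 passes C3, H7···H2 closes to 1.65 Å at the top of the barrier. The framework around the turning bond gives the remaining geometry. At the top of the barrier C5-C1 stands at 1.50 Å; it is 1.49 Å in the starting form and 1.49 Å in the final form. The angle C5-C1-N4 goes from 116° in the starting form to 114° at the top of the barrier and to 116° in the final form. The scale is gas-phase electronic energy, from the starting minimum. The passage costs a barrier of 19.3 kcal/mol. A single starting conformer underlies the barrier. The end lies at 0.0 kcal/mol against the start, which counts as level. The forecast can now be set against these results. The guess of 12.0 kcal/mol for the barrier was 7.3 kcal/mol too low. The guess for the twist at the start, 62°, lay about 2° too wide. Only this passage was computed, not the one that brings C6 past C3.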